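Start with the drawing and trust nothing else yet. At the reactant end of the path, before any bond has started to change, the two molecules stand as `C[S:2]CC1CC1` and `C/C=C/[CH2:8][Cl:3]`, and the step as a whole is `C[S:2]CC1CC1.C/C=C/[CH2:8][Cl:3]>>C/C=C/[CH2:8][S@+:2](C)CC1CC1.[Cl-:3]`.

The step drawn here, read from left to right, is a bimolecular alkylation of a sulfide by an alkyl halide to a sulfonium salt.

Read the atoms off one by one. In the sulfide, S2 carries two carbon neighbours: a methyl group and a methylene group attached to a ring. That ring has three carbons. In the chloride, C8 is a methylene group joined to Cl3 and to a carbon of the double bond. On the right of the arrow, S2 has three carbon neighbours and a formal positive charge, and Cl3 stands alone as an anion. Two bonds are therefore at stake: S2-C8 forms and C8-Cl3 breaks. The double bond and the three-membered ring appear on both sides of the arrow as drawn.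

What exactly will each number mean? By bond order is meant the Wiberg bond order in the IAO basis, by charge the IAO charge. Barriers are counted from the complex of the two partners; unless something else is named they are given in electronic energy, in a conductor-like polarizable continuum model of acetonitrile, at B3LYP-D3(BJ)/ma-def2-SVP (with p functions on hydrogen); the geometries were optimised in that medium too.

How high is the climb from the complex? The path carries a barrier in electronic energy above the complex of the two partners at B3LYP-D3(BJ)/ma-def2-SVP (with p functions on hydrogen) in a conductor-like polarizable continuum model of acetonitrile that comes to 9.2 kcal/mol. Right beside it stands a barrier in electronic energy above the complex of the two partners at ωB97M-V/def2-TZVP//B3LYP-D3(BJ)/ma-def2-SVP (with p functions on hydrogen) in a conductor-like polarizable continuum model of acetonitrile that comes to 19.6 kcal/mol.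

Where on the path does the transition state lie? The transition state lies at 42% of the stretch of the path in which the bonds change.

And how far have the bond changes come at that saddle point? Judged by how far the bond changes have come at the transition state, 44% on average (under 40% early, over 60% late), the transition state is central; the per cent of the stretch says where it lies on the way, which is another measure.

Which of the two bonds has moved further there? At the transition state, S2-C8 is less advanced than C8-Cl3.

Do S2-C8 and C8-Cl3 change together, or one after the other? Along the path S2-C8 lags behind C8-Cl3.

Where does each bond reach the midpoint of its change? C8-Cl3 reaches half of its change at 32% of the stretch of the path in which the bonds change, and S2-C8 reaches half of its change at 64% of that stretch.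

C8 is the atom that both changing bonds share, so the next place to check is the pair of distances around it. What do S2-C8 and C8-Cl3 look like a stretch further on? At 49% of the stretch of the path in which the bonds change the electronic energy at B3LYP-D3(BJ)/ma-def2-SVP (with p functions on hydrogen) in a conductor-like polarizable continuum model of acetonitrile is 9.1 kcal/mol above the complex of the two partners, with S2-C8 at 2.66 Å (bond order 0.30), C8-Cl3 at 2.59 Å (0.26).

And the same two bonds at the far side of the stretch? At 97% of that stretch the energy is -1.6 kcal/mol, with S2-C8 at 2.02 Å (bond order 0.82), C8-Cl3 at 3.14 Å (0.02).

At 97% of that stretch the path is not yet at its end: the energy there lies 5.7 kcal/mol above the minimum at the product end of the path. The calculation gives a reaction energy in electronic energy between the minima at the two ends of the path at B3LYP-D3(BJ)/ma-def2-SVP (with p functions on hydrogen) in a conductor-like polarizable continuum model of acetonitrile that comes to -7.3 kcal/mol.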